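The forecaster had no number of the calculation in its hands. All it could see were the structures, the bonds that change and what was asked. The reaction in view is `C/[CH:6]=[CH:5]/[CH:9]=[O:1].C[C:7](C)=[CH:3]c1ccco1>>C[C@@H:6]1[CH:5]=[CH:9][O:1][C:7](C)(C)[C@@H:3]1c1ccco1`. The step drawn here, read from left to right, is a hetero-Diels-Alder reaction of a heterodiene with an alkene. Partner A is `C/[CH:6]=[CH:5]/[CH:9]=[O:1]`, which bears O1, C5, C6 and C9, and partner B is `C[C:7](C)=[CH:3]c1ccco1`, which bears C3 and C7.

What do the drawn structures demand? Two bonds form, C6-C3 and O1-C7, and the product holds a ring of six atoms. C5-C9 rises to a double bond, while C6-C5, C9-O1 and C3-C7 drop to single bonds. C3 carries the furyl ring, C7 carries two methyl groups, and C6 carries one methyl group.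

What would the transition state look like from these structures alone? The forecaster reasoned that partner B would supply the electrons and partner A would take them up. It reasoned that the furyl ring on C3 and the two methyl groups on C7 would make the two bonds form unevenly. The forecaster expected C6-C3 to form well ahead of O1-C7, with the oxygen slow to reach a carbon that bears two methyl groups. It expected the C6-C3 distance at the transition state to be short and the O1-C7 distance to be much longer.

What would the step cost, and where would its transition state lie? The forecaster reasoned that two molecules joining into one would pay for their lost freedom of motion, and that this loss would weigh heavily on the barrier. The forecaster judged that one bond well on its way and the other barely begun would still make a central transition state.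

Now to the calculation, and to its setting: the setting, unless another is named: free energy (low modes after Grimme, 1 atm), ωB97M-V/def2-TZVP//B3LYP-D3(BJ)/def2-SVP, the gas phase, with a barrier measured from the separated molecules. Its saddle point has a single imaginary frequency of 474i cm-1, and along the path the bonds change in one stage.

How high is the climb? The calculation opens with a 17.8 kcal/mol barrier in electronic energy above the separated molecules at B3LYP-D3(BJ)/def2-SVP in the gas phase. The 19.7 kcal/mol of electronic energy to distort partner A, the 16.5 kcal/mol of electronic energy to distort partner B and the electronic interaction energy of -18.4 kcal/mol between them add up to the barrier of 17.8 kcal/mol in electronic energy above the separated molecules at B3LYP-D3(BJ)/def2-SVP in the gas phase. For free energy, the calculation has a 39.5 kcal/mol barrier in free energy (low modes after Grimme, 1 atm) above the separated molecules at ωB97M-V/def2-TZVP//B3LYP-D3(BJ)/def2-SVP in the gas phase. The blind forecast of 31.0 kcal/mol for the barrier in free energy (low modes after Grimme, 1 atm) above the separated molecules at ωB97M-V/def2-TZVP//B3LYP-D3(BJ)/def2-SVP in the gas phase came out 8.5 kcal/mol too low. Across the whole step comes a reaction energy of -8.1 kcal/mol in free energy (low modes after Grimme, 1 atm) between the separate, relaxed molecules of the two sides at ωB97M-V/def2-TZVP//B3LYP-D3(BJ)/def2-SVP in the gas phase.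

Which orbitals of the two partners lie closest in energy? The gap from the HOMO of partner B to the LUMO of partner A at B3LYP-D3(BJ)/def2-SVP, 3.7 eV, is smaller than the gap from the HOMO of partner A to the LUMO of partner B at B3LYP-D3(BJ)/def2-SVP, 6.2 eV.

What of the two forming bonds at the transition state? The optimised structure has a C6-C3 distance of 2.11 Å at the transition state. The forecast of 2.05 Å for C6-C3 came out 0.06 Å too short, which counts as a hit. For the carbon-oxygen bond, the same structure has an O1-C7 distance of 2.04 Å. The forecast of 2.65 Å for O1-C7 came out 0.61 Å too long. The product end of the path has a C6-C3 distance of 1.56 Å at the product end of the path and an O1-C7 distance of 1.44 Å.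

The last question concerns the position of the transition state on the path. Bond orders are Wiberg bond orders in the IAO basis and charges are IAO charges, at B3LYP-D3(BJ)/def2-SVP. The two forming bonds appear there as C6-C3 with a bond order of 0.43 at the transition state and O1-C7 with a bond order of 0.34. Within partner A stand C5-C9 with a bond order of 1.42, C6-C5 with a bond order of 1.36 and C9-O1 with a bond order of 1.45. Within partner B stands C3-C7 with a bond order of 1.32. C6-C3 makes up 57% of the stretching of the two forming bonds in the imaginary mode, and O1-C7 makes up 43% of the stretching of the two forming bonds in the imaginary mode. C6-C3 has covered 45% of the way to its product bond order at the transition state, and O1-C7 has covered 37% of the way to its product bond order. On average the two forming bonds stand at 41% of their change in bond order. The blind forecast that the transition state would be central holds: the transition state is central.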